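Let us start with what you can read straight off the drawing: `CC(C)/[C:3](C)=[N:9]\[C:2](=O)[NH:7]C>>CC(C)[C:3](C)([N:9]=[C:2]=O)[NH:7]C`. On the left, C3 carries a methyl group and an isopropyl group, and it is doubly bonded to N9. N9 is joined on its other side to the carbonyl carbon C2. C2 also holds N7, and N7 carries a methyl group and one hydrogen. On the right, C3 keeps its methyl and isopropyl groups but now carries N7 as well, and N9 has become the nitrogen of an isocyanate group. N7 keeps its methyl group and its hydrogen. You have one molecule on each side, with the same atoms.

Which bonds must change? Compare the two sides and you can list them. N7-C3 forms. N7-C2 breaks. C3-N9 drops to a single bond. C2-N9 rises to a double bond. So N7 has moved from C2 to C3, two atoms along the chain. At the transition state the reacting atoms N7, C2, N9 and C3 form a ring of four atoms.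

Now put the computer aside. What would you expect from these structures alone? Here is how a forecaster argued from them. The forecaster thought that a ring of four atoms would allow only poor orbital alignment. It reasoned that migrations of this kind would be costly. It expected a further penalty from taking N7 away from C2, since the lone pair of N7 should be partly shared with the carbonyl. The forecaster also argued that C3 would lose its conjugation with the carbonyl as N7 arrived. The new isocyanate group should pay back part of the cost. The forecaster judged that the step would be uphill all the same.

On the sequence, the forecaster expected N7-C2 to begin lengthening first. It reasoned that N7-C3 would form only as C3 became pyramidal. The forecaster argued that an uphill step should have a transition state resembling the product, so it should come late. It expected one continuous stage, with no pause at a ring-like intermediate.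

Now to the calculation, and first a word on how its numbers are counted. Energies are given in electronic energy at B3LYP-D3(BJ)/def2-SVP in the gas phase, unless something else is named, and a barrier is counted from the minimum at the reactant end of the path. By bond order is meant the Wiberg bond order in the IAO basis, by charge the IAO charge.

Walk along the path with me. What is there to watch? Keep your eye on the two bonds at N7, the one that forms and the one that breaks. Here is a stop on the way, with both distances and their bond orders. At 50% of the stretch of the path in which the bonds change the electronic energy at B3LYP-D3(BJ)/def2-SVP in the gas phase is 43.6 kcal/mol above the minimum at the reactant end of the path, with N7-C3 at 2.05 Å (bond order 0.39), N7-C2 at 1.54 Å (0.83).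

Where is the top of the climb? The transition state comes at 52% of the stretch of the path in which the bonds change. And how high is it? For the climb itself the calculation gives a 43.7 kcal/mol barrier in electronic energy above the minimum at the reactant end of the path at B3LYP-D3(BJ)/def2-SVP in the gas phase. Alongside it stands a 43.0 kcal/mol barrier in electronic energy above the minimum at the reactant end of the path at ωB97M-V/def2-TZVP//B3LYP-D3(BJ)/def2-SVP in the gas phase. As for the height of this climb, the blind forecast of 40.0 kcal/mol for the barrier in electronic energy above the minimum at the reactant end of the path at B3LYP-D3(BJ)/def2-SVP in the gas phase was 3.7 kcal/mol too low. The blind forecast that the transition state would be late does not hold: judged by how far the bond changes have come, the transition state is early.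

Is there a pause anywhere on the way, at some intermediate? The forecast that the path would run in one stage holds: the path has a single stage. Do the two bonds at N7 change together or one after the other? The forecast that N7-C2 would change before N7-C3 along the path has the numbers leaning against it: they put N7-C3 ahead, though not by enough on every measure for a firm call.

Now go on to the far side of the top and look at the same two bonds again, with their lengths and bond orders. At 74% of the stretch of the path in which the bonds change the electronic energy at B3LYP-D3(BJ)/def2-SVP in the gas phase is 34.8 kcal/mol above the minimum at the reactant end of the path, with N7-C3 at 1.61 Å (bond order 0.84), N7-C2 at 1.69 Å (0.58). At 74% of that stretch the path is not yet at its end: the energy there lies 28.8 kcal/mol above the minimum at the product end of the path. The step comes with a reaction energy in electronic energy between the minima at the two ends of the path at B3LYP-D3(BJ)/def2-SVP in the gas phase that comes to 6.0 kcal/mol.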